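The ring of atoms in which the bonds change can be read off the reaction as drawn: `COC(=O)[C:1](C#N)=[N+:5]=[N-:7].C[C:9]#[C:4]CO>>COC(=O)[C@:1]1(C#N)[N:5]=[N:7][C:4](CO)=[C:9]1C`. As drawn, from left to right, this step is a 1,3-dipolar cycloaddition of a diazo compound to an alkyne. That ring has five atoms, three of them from the diazo compound `COC(=O)[C:1](C#N)=[N+:5]=[N-:7]` and two from the alkyne `C[C:9]#[C:4]CO`. In the diazo compound, C1 carries a methyl ester group and a cyano group and is double-bonded to N5. N5 bears a formal positive charge, and the terminal N7 bears a formal negative charge. The alkyne is a chain of four carbons: C9 carries a methyl group, C4 carries a hydroxymethyl group, and C9-C4 is a triple bond. The product `COC(=O)[C@:1]1(C#N)[N:5]=[N:7][C:4](CO)=[C:9]1C` is one molecule, a five-membered ring with no formal charges. Two bonds are new in it. C1-C9 forms between the diazo carbon and the alkyne carbon with the methyl group, and N7-C4 forms between the terminal nitrogen and the alkyne carbon with the hydroxymethyl group. C1-N5 drops to a single bond, and C9-C4 is a double bond in the ring. No atom is lost from either molecule. With four different neighbours, C1 is a stereocentre in the product, drawn as one configuration. The class is one in which two molecules become one; energies, geometries and harmonic frequencies alike come from B3LYP-D3(BJ)/def2-SVP, gas phase; the two reaction energies told here are taken between the separate, relaxed molecules of the two sides, as the product side's energy less the reactant side's; 298.15 K, every species an ideal gas at 1 atm. A correction of +18.4 kcal/mol leads from this step's reaction energy of -42.2 kcal/mol in electronic energy to -23.8 kcal/mol in free energy. +16.0 kcal/mol is the entropy term by itself: two freely moving molecules have become one, which trades translation and rotation for vibration; zero-point energy and thermal enthalpy make up the other +2.4 kcal/mol of the correction. For the 22,021 computed steps of whatever class in which two molecules become one, the largest with 28 non-hydrogen atoms, the corrections centre on a median of +18.1 kcal/mol, with four in five between +16.1 kcal/mol and +19.7 kcal/mol; a step of an unknown class can go by this: add 18.1 kcal/mol to its electronic reaction energy, give or take 2.0 kcal/mol. The margin is too narrow for some kinds of joining, though, whose correction is only about 15 kcal/mol. Counting this class alone, 479 steps give a median correction of +17.6 kcal/mol, four in five between +15.8 kcal/mol and +19.3 kcal/mol; this step lies inside that range. The finer rule puts the reaction energy in free energy of a further step of the class at its electronic reaction energy plus 17.6 kcal/mol, margin 1.8 kcal/mol, that range's farthest reach from its median; what the margin covers is the correction's spread, not the error of a reaction energy. For this step the coarser estimate is -24.1 kcal/mol, the computed value -23.8 kcal/mol: 0.3 kcal/mol away, inside the coarser rule's margin of 2.0 kcal/mol. Worked with the class's median, -42.2 kcal/mol plus 17.6 kcal/mol comes to -24.6 kcal/mol, 0.8 kcal/mol from the computed -23.8 kcal/mol, inside the class's margin of 1.8 kcal/mol; on this step the rule by the count of molecules is the closer of the two.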